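Which bonds change in `C[CH2:6][OH:1].COC(=O)C[C@H](C)[CH:4]=[O:7]>>C[CH:6]=[O:1].COC(=O)C[C@H](C)[CH2:4][OH:7]`, and what barrier does this step carry?

As drawn, from left to right, this step is an uncatalysed transfer of two hydrogens from an alcohol to a carbonyl group.

H6-C4 and H1-O7 have to form, and H6-C6 and O1-H1 have to break. H6 passes from one carbon to another, and H1 passes from one oxygen to another. C6-O1 rises to a double bond, and C4-O7 drops to a single bond. One reactant is ethanol, `C[CH2:6][OH:1]`, in which C6 bears a methyl group, H6, one further hydrogen and O1, the hydroxyl oxygen that holds H1. The other reactant, `COC(=O)C[C@H](C)[CH:4]=[O:7]`, is an aldehyde: C4 bears one hydrogen and is double-bonded to O7, and its remaining neighbour is a stereocentre carrying a hydrogen, a methyl group and a methylene group attached to the methyl ester group. The products are ethanal, `C[CH:6]=[O:1]`, and the alcohol `COC(=O)C[C@H](C)[CH2:4][OH:7]`, in which C4 bears two hydrogens, the former H6 among them, and O7 holds the former H1.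

Barriers are heights above the separated molecules; the structures are the gas-phase ones throughout, and a solvent model is laid on them in single-point calculations; barriers are told in electronic energy, at B3LYP-D3(BJ)/def2-SVP. For this step a barrier of 19.9 kcal/mol in the gas phase stands beside one of 21.4 kcal/mol in a conductor-like polarizable continuum model of toluene: the change of medium shifts the barrier by +1.5 kcal/mol. Across the 249 steps counted in this class, this change of medium moves the barrier by +1.4 kcal/mol in the median; +1.0 kcal/mol to +1.7 kcal/mol covers eight of ten steps; this step belongs to those counted and lies within that span. Turning to a further step of this class, the barrier in the gas phase plus 1.4 kcal/mol serves as the estimate of the one in the conductor-like model of toluene, the margin being 0.4 kcal/mol, the farthest that the span runs from its median; that margin is on the change of medium alone. For the step at hand, 19.9 kcal/mol plus 1.4 kcal/mol gives 21.3 kcal/mol, while the conductor-like model of toluene gives 21.4 kcal/mol, a distance of 0.1 kcal/mol, inside the margin; without the 1.4 kcal/mol of the rule the gap is 1.5 kcal/mol. On the same geometries the more reliable ωB97M-V/def2-TZVP gives this step a gas-phase barrier of 29.0 kcal/mol.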